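On the left of `COc1cccc([C-:1]([CH:6]=[CH2:3])[N+:5]#[C:7]C)c1>>COc1cccc([C:1]2=[CH:6][CH2:3][C:7](C)=[N:5]2)c1`, carbon C1 bears three groups: a phenyl ring with a methoxy group meta to C1, a vinyl group made up of C6 and C3, and the nitrogen N5. C1 carries a formal negative charge and N5 a formal positive charge. N5 is joined by a triple bond to C7, and C7 bears a methyl group. C6 carries one hydrogen and C3 two, which makes C3 a methylene end. The atoms run C3, C6, C1, N5, C7 in an open chain, so C3 and C7 are its two ends, and the molecule as a whole is neutral. Between these ends C7-C3 forms, the one new bond of the reaction. In the same step C6-C3 drops to a single bond, C1-C6 rises to a double bond, and C7-N5 drops from a triple to a double bond. The formal charges on C1 and N5 disappear. The product is a neutral ring of five atoms, one of them nitrogen. In it C3 is a methylene group bonded to both C6 and C7. As drawn, this reaction is a 1,5-electrocyclisation of a C-vinyl nitrile ylide; a card (the numbers of one class's reactions, counted together) of that class is counted over 42 such reactions that we have computed ourselves; all of them start from a C-vinyl nitrile ylide with methyl on the nitrile carbon and a second group on the carbanion carbon. A barrier counts from the minimum at the reactant end of the path; all energies are electronic, at ωB97M-V/def2-TZVP//B3LYP-D3(BJ)/def2-SVP in the gas phase. On the card the middle eight tenths of the barriers run from 7.8 kcal/mol to 9.3 kcal/mol, around a median of 8.9 kcal/mol. How far the median of the others carries as an estimate, the members show: left out in turn and given it, they are missed by 0.4 kcal/mol on the mean; for 98% of them it lies within two kcal/mol. For this reaction, left out of the count, the card says 8.9 kcal/mol. This reaction's barrier from the calculation itself is 9.1 kcal/mol. This reaction's barrier falls inside the span of eight of ten of the card's barriers. The estimate stands 0.2 kcal/mol too low, which is smaller than the 0.4 kcal/mol that the card errs by on the mean. At the saddle point, for C7-C3 eight of ten of the card's reactions have 2.41 Å to 2.47 Å, the card estimates 2.43 Å, and the calculation gives 2.42 Å.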